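The five-membered ring on the left of `c1ccc(-c2cccc([C:8]3=[CH:5][C:7](=[O:9])[C:10](=[O:6])[O:2]3)c2)nc1>>c1ccc(-c2cccc([C:8]([CH:5]=[C:7]=[O:9])=[O:2])c2)nc1.[C-:10]#[O+:6]` carries an aryl group on C8, next to the ring oxygen O2, and two adjacent carbonyl groups at C7 and C10. The step drawn here, read from left to right, is a loss of carbon monoxide from a furan-2,3-dione to an alpha-oxoketene. The aryl group is a benzene ring bearing, meta to C8, a pyridine ring joined through the carbon next to its nitrogen. In the reactant, the ring consists of four carbons and one oxygen. O2 links C8 to C10, which makes C10, with its oxygen O6, the carbonyl carbon of a cyclic ester. C8 is double-bonded to C5, and C5 carries a hydrogen and is bonded to C7, the ketone carbon that bears O9. Two bonds break, O2-C10 and C10-C7, and both of them end at C10. The ring opens, and C10 departs with O6 as carbon monoxide, drawn with a negative formal charge on C10 and a positive one on O6. C10-O6 rises to a triple bond. O2-C8 rises to a double bond, and C8 becomes the ketone carbon of the open-chain product, bonded to the aryl group. C5-C8 drops to a single bond. C7-C5 rises to a double bond, and C7 becomes the central carbon of the ketene unit, flanked by C5 and O9. A barrier is counted from the reactant at its lowest located minimum; every structure stays as optimised in the gas phase; a solvent model changes the energy alone; one level serves throughout, B3LYP-D3(BJ)/def2-SVP, and the energies are electronic. For this step a barrier of 28.5 kcal/mol in the gas phase stands beside one of 30.3 kcal/mol in a conductor-like polarizable continuum model of toluene, a shift of +1.8 kcal/mol with the change of medium. In the class as counted, 368 steps, eight of ten shifts lie from +0.9 kcal/mol to +2.0 kcal/mol, around a median of +1.7 kcal/mol; this step, itself counted, lies within that span. If a further step of this class is in question, the barrier in the gas phase plus 1.7 kcal/mol serves as the estimate of the one in the conductor-like model of toluene, in most cases within 0.8 kcal/mol, the span's greatest distance from the median; the margin speaks of the shift alone and leaves open whether the continuum model is right. Carried out on this step, the rule gives 28.5 kcal/mol plus 1.7 kcal/mol, that is 30.2 kcal/mol, and the calculation in the conductor-like model of toluene has 30.3 kcal/mol, and that leaves 0.1 kcal/mol, inside the margin; without the 1.7 kcal/mol of the rule the gap is 1.8 kcal/mol.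

How often such an estimate holds was counted on some computed cases of the class; for further cases it may hold less often.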